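Let us start with what you can read off the reaction as drawn: `[CH:8]#[N+:6][CH2-:9].COC(=O)[C:5](CO)=[CH2:7]>>COC(=O)[C@@:5]1(CO)[CH2:9][N:6]=[CH:8][CH2:7]1`. What sits on the reacting atoms? Take the partner `[CH2:7]=[C:5](CO)C(=O)OC` and look at its carbon-carbon double bond, which joins C5 and C7. C7 is a methylene end, with two hydrogens and no other group. C5 has no hydrogen at all: it carries the methyl ester group, attached through the carbonyl carbon, and a hydroxymethyl group. Now turn to the other partner, `[CH:8]#[N+:6][CH2-:9]`. You see a chain of three heavy atoms: C8, N6 and C9. C8 is the carbon of the triple bond to nitrogen, and it bears one hydrogen. N6 stands in the middle, with a formal positive charge and no group of its own. C9 is a methylene carbon with a formal negative charge. All the groups of this step, beyond hydrogen, stand on one atom, C5.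

As drawn, from left to right, this step is a 1,3-dipolar cycloaddition of a nitrile ylide to an alkene.

Which end of one partner meets which end of the other? The product `COC(=O)[C@:5]1(CO)[CH2:7][CH:8]=[N:6][CH2:9]1` tells you. Walk round its ring and you pass C5, C9, N6, C8 and C7, then return to C5: a ring of five atoms. Two bonds form. C8-C7 forms between the triple-bonded carbon of the ylide and the methylene end of the alkene. C9-C5 forms between the methylene carbon of the ylide and the alkene carbon with the two groups. In the alkene, C7-C5 drops to a single bond. The carbon-nitrogen triple bond of the ylide appears in the product as a carbon-nitrogen double bond within the ring, and C8 still has its one hydrogen. The formal charges on the nitrogen and on the methylene carbon are gone in the product as drawn. What does C5 look like now? It has four carbon neighbours: C7, C9, the carbonyl carbon of the ester group and the carbon of the hydroxymethyl group. The product is drawn with one defined configuration at this atom. Do the groups on C5 change? As drawn, the ester group and the hydroxymethyl group reach the product intact.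

Counted from the complex of the two partners, the energies are electronic, at B3LYP-D3(BJ)/def2-SVP in the gas phase; how far a bond has come is measured by the share made of its change in Wiberg bond order from end to end of the path. The barrier comes to 3.3 kcal/mol, the reaction energy to -62.7 kcal/mol. The saddle point has C8-C7 at 2.29 Å (bond order 0.29) and C9-C5 at 2.72 Å (bond order 0.13). At the saddle point the two forming bonds have come 20% of their way on the mean; its class, 166 steps computed alike, has a median of 23%, with eight of ten from 17% to 27%: this step lies inside that span. Halved at the median of their reaction energies, -61.9 kcal/mol, these steps show a median of 22% at the saddle points of the more downhill half and of 24% in the other half: in this class the bonds have come less far at the saddle points of the more downhill steps; this step is of the more downhill half. Over 87 classes computed alike the classes' saddle points lie at a median of 27% in the most downhill third of the classes, by their median reaction energies (-107.9 kcal/mol to -31.5 kcal/mol), of 39% in the middle third and of 51% in the third at the uphill end (-9.5 kcal/mol to +39.7 kcal/mol); this step's class, at -61.9 kcal/mol, stands in the first third; for related steps textbooks know this direction, the more downhill the earlier the saddle point, as the Hammond postulate. In this step's class the bonds have come within 6 points of the class's median in eight of ten or more of the steps: so much to allow for on a next step of the class; less far the more downhill that next step is. For steps of this kind the more reliable ωB97M-V/def2-TZVP puts the reaction energy about 8 kcal/mol lower than B3LYP-D3(BJ)/def2-SVP does, which would make it about -71 kcal/mol for this step. At ωB97M-V/def2-TZVP the median reaction energy for this step's class would be about -70 kcal/mol in place of -61.9 kcal/mol.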